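The bonds in play can be read straight from the scheme, `C[C:6](C)=[CH:10][N+](=O)[O-].Fc1ccc([C:8](=[O:7])[O:4][OH:5])cc1>>C[C:6]1(C)[C@@H:10]([N+](=O)[O-])[O:5]1.Fc1ccc([C:8]([OH:7])=[O:4])cc1`: C6-O5 forms, C10-O5 forms, H5-O7 forms, O5-H5 breaks and O5-O4 breaks. As drawn, from left to right, this step is an epoxidation of an alkene by a peracid (the Prilezhaev reaction). O5 leaves the peracid `[O:7]=[C:8]([O:4][OH:5])c1ccc(F)cc1` and ends up bridging C6 and C10 of the alkene `C[C:6](C)=[CH:10][N+](=O)[O-]`. The two methyl groups stay on C6 and the nitro group stays on C10. The product `C[C:6]1(C)[O:5][C@@H:10]1[N+](=O)[O-]` has a three-membered ring of two carbons and one oxygen. H5 moves from O5 to O7, so the peracid ends as the acid `[O:4]=[C:8]([OH:7])c1ccc(F)cc1`. In the drawing, C6-C10 drops to a single bond, C8-O7 drops to a single bond and O4-C8 rises to a double bond.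

What is open is practical. How high is the climb to the saddle point? When somebody quotes the barrier for this step, which number do they mean, and how far does it move from one kind of energy to the next?

To fix the terms, energies are given in electronic energy at ωB97M-V/def2-TZVP//B3LYP-D3(BJ)/def2-SVP in the gas phase, unless something else is named, and a barrier is counted from the separated molecules. On that basis, the saddle point stands at a barrier of 26.0 kcal/mol in electronic energy above the separated molecules at ωB97M-V/def2-TZVP//B3LYP-D3(BJ)/def2-SVP in the gas phase.

Now the corrections, taken in turn. Zero-point energy is the vibrational energy that a molecule keeps even at absolute zero. With it in the count, the calculation has a barrier of 25.3 kcal/mol in electronic energy with zero-point energy above the separated molecules at ωB97M-V/def2-TZVP//B3LYP-D3(BJ)/def2-SVP in the gas phase. Going from electronic energy to electronic energy with zero-point energy at B3LYP-D3(BJ)/def2-SVP in the gas phase moves the barrier, counted from the separated molecules, by 0.7 kcal/mol, which counts as about the same.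

Enthalpy is next, and the step shows a barrier of 25.4 kcal/mol in enthalpy above the separated molecules at ωB97M-V/def2-TZVP//B3LYP-D3(BJ)/def2-SVP in the gas phase. Going from electronic energy to enthalpy at B3LYP-D3(BJ)/def2-SVP in the gas phase moves the barrier, counted from the separated molecules, by 0.6 kcal/mol, which counts as about the same.

The step then comes out with a barrier of 37.1 kcal/mol in free energy (harmonic, 1 atm) above the separated molecules at ωB97M-V/def2-TZVP//B3LYP-D3(BJ)/def2-SVP in the gas phase. Going from electronic energy to free energy (harmonic, 1 atm) at B3LYP-D3(BJ)/def2-SVP in the gas phase raises the barrier, counted from the separated molecules, by 11.1 kcal/mol.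

The treatment of the low modes is the next switch, and it brings a barrier of 38.7 kcal/mol in free energy (low modes after Grimme, 1 atm) above the separated molecules at ωB97M-V/def2-TZVP//B3LYP-D3(BJ)/def2-SVP in the gas phase. Going from electronic energy to free energy (low modes after Grimme, 1 atm) at B3LYP-D3(BJ)/def2-SVP in the gas phase raises the barrier, counted from the separated molecules, by 12.7 kcal/mol.

The standard state is the last switch. For the harmonic treatment, the calculation reports a barrier of 35.2 kcal/mol in free energy (harmonic, 1 M) above the separated molecules at ωB97M-V/def2-TZVP//B3LYP-D3(BJ)/def2-SVP in the gas phase. Going from electronic energy to free energy (harmonic, 1 M) at B3LYP-D3(BJ)/def2-SVP in the gas phase raises the barrier, counted from the separated molecules, by 9.2 kcal/mol. For the low modes after Grimme, the same switch leaves a barrier of 36.8 kcal/mol in free energy (low modes after Grimme, 1 M) above the separated molecules at ωB97M-V/def2-TZVP//B3LYP-D3(BJ)/def2-SVP in the gas phase. Going from electronic energy to free energy (low modes after Grimme, 1 M) at B3LYP-D3(BJ)/def2-SVP in the gas phase raises the barrier, counted from the separated molecules, by 10.8 kcal/mol.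

That leaves where the step leads. The path has a -55.0 kcal/mol reaction energy in electronic energy between the minima at the two ends of the path at ωB97M-V/def2-TZVP//B3LYP-D3(BJ)/def2-SVP in the gas phase. The geometry level shows a -52.4 kcal/mol reaction energy in electronic energy between the minima at the two ends of the path at B3LYP-D3(BJ)/def2-SVP in the gas phase.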